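How much do two kinds of calculation differ on the barrier of this step, and what do I allow for on a next step of its kind?

Start with the groups at the reacting atoms, as drawn in `N[C-:5](N)[NH+:3]=[CH2:4].N[CH2:2]N>>N[C:5](N)([NH:3][CH3:4])[CH:2](N)N`: two amino groups sit on C5 and two on C2.

The class of this step gathers steps that start from two molecules, drawn from a public data set and recomputed alike, in each of which, as here, a carbon-carbon bond forms, a carbon-hydrogen bond forms, a carbon-hydrogen bond breaks and a carbon-nitrogen double bond becomes a single bond.

For the class it counts which bonds change and which of them share an atom, nothing else in the molecules; no member has more than 10 non-hydrogen atoms.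

Now take the molecules in turn. One of them, `[CH2:4]=[NH+:3][C-:5](N)N`, has a carbon, C5, that bears a formal minus charge and a bond to N3 beside its two amino groups. N3 carries one hydrogen and a formal plus charge, and a double bond joins it to C4, a methylene end. The other molecule, `N[CH2:2]N`, has a single carbon, C2, which bears two hydrogens beside its amino groups; one of those hydrogens is H2. Two bonds form in this step, C5-C2 and C4-H2, and one breaks, C2-H2. C5 and C4 are the two atoms attached to N3, so the new bonds arise on either side of that nitrogen. C2 takes part in both C5-C2 and C2-H2, and H2 is shared by C2-H2 and C4-H2. The product, `[CH3:4][NH:3][C:5](N)(N)[CH:2](N)N`, carries no formal charges. In it C5 bears two amino groups, N3 and C2, C2 bears two amino groups, C5 and one hydrogen, and C4 is a methyl group on N3.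

Gas phase, electronic energies, barriers from the separated molecules; the geometries come from B3LYP-D3(BJ)/def2-SVP.

18.8 kcal/mol at M06-2X/def2-TZVP, 17.1 kcal/mol at ωB97M-V/def2-TZVP: this step's barrier moves by -1.7 kcal/mol between the two.

The class's own record, 78 steps computed alike: a median move of -1.2 kcal/mol, eight of ten from -1.8 kcal/mol to -0.5 kcal/mol: this step lies inside that span.

Add the class's median to a barrier at M06-2X/def2-TZVP: in eight of ten or more of these steps the sum lay within 0.7 kcal/mol of the barrier at ωB97M-V/def2-TZVP; on a next step of the class allow for as much.

With nothing added this step's barriers at M06-2X/def2-TZVP and at ωB97M-V/def2-TZVP lie 1.7 kcal/mol apart; the sum with the median, 17.6 kcal/mol, is 0.5 kcal/mol off, within the allowance.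

The 78 steps counted include this step.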